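`CC(=O)c1ccc(/[N:4]=[C:5](\C)[O:6][C:3](C)=O)cc1`

N4-C3 has to form and O6-C3 has to break in the reaction `CC(=O)c1ccc(/[N:4]=[C:5](\C)[O:6][C:3](C)=O)cc1>>CC(=O)c1ccc([N:4]([C:3](C)=O)[C:5](C)=[O:6])cc1`. The step drawn here, read from left to right, is a Mumm rearrangement.

The left side is one neutral molecule, an isoimide built on a benzene ring. The ring carries two substituents para to each other: an acetyl group and N4. On the left, N4 has two bonded partners, a ring carbon and C5, and its bond to C5 is drawn double. C5 carries a methyl group and O6. O6 is bonded to both C5 and C3, and it forms the bridge between them. C3 has three bonded partners on this side: O6, a methyl carbon and a doubly bonded oxygen, which makes it the carbonyl carbon of an acetyl group.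

The right side is also one neutral molecule, an imide, and it contains the same atoms as the left side, which makes the two sides isomers. Here N4 has three bonded carbons: the ring carbon, C3 and C5. C3 and C5 are both carbonyl carbons, and each bears a methyl group.

N4-C3 is the new bond, and O6-C3 breaks. C3 leaves O6 and passes to N4, and on the left these two atoms are both attached to C5. C5-O6 rises to a double bond, and O6 becomes the carbonyl oxygen on C5. C5-N4 drops to a single bond.

Both levels are run on one set of geometries, from B3LYP-D3(BJ)/def2-SVP; the energies are electronic, in the gas phase; a reaction energy is the difference between the reactant and the product, each at its lowest located minimum. At B3LYP/def2-SVP this step's reaction energy is -10.3 kcal/mol; at B3LYP-D3(BJ)/def2-SVP it is -13.0 kcal/mol; that is a shift of -2.7 kcal/mol. Within the class, over 147 counted steps, the median shift is -2.5 kcal/mol and eight of ten fall between -3.3 kcal/mol and -1.1 kcal/mol; this step, one of those counted, lies inside that span. Given a further step of the class, take 2.5 kcal/mol off the value at B3LYP/def2-SVP, and the result estimates its reaction energy at B3LYP-D3(BJ)/def2-SVP, usually to within 1.4 kcal/mol (how far the span above reaches from its median); the margin is on the shift between the two levels alone, not on how accurate either level is. Applied to this step, the rule turns -10.3 kcal/mol into -12.8 kcal/mol (less 2.5 kcal/mol); the value computed at B3LYP-D3(BJ)/def2-SVP is -13.0 kcal/mol, a gap of 0.2 kcal/mol, inside the margin.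

How often such an estimate holds was counted on some computed cases of the class; for further cases it may hold less often.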